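`CC(=O)c1cccc([C:9]#[N+:8][S-:3])c1.CO[CH:4]=[CH2:6]>>CO[C@H:4]1[C:9](c2cccc(C(C)=O)c2)=[N:8][S:3][CH2:6]1`

`CC(=O)c1cccc([C:9]#[N+:8][S-:3])c1.C[CH:4]=[CH2:6]>>CC(=O)c1cccc([C:9]2=[N:8][S:3][CH2:6][C@H:4]2C)c1`

As drawn, from left to right, either reaction is a 1,3-dipolar cycloaddition of a nitrile sulfide to an alkene.

One group separates the two cases: the methoxy member has a methoxy group on C4, and the methyl member has a methyl group on that same atom. The nitrile sulfide is the same molecule in each. It is a benzene ring bearing an acetyl group and, meta to it, a chain of three atoms: C9, attached to the ring, is joined by a triple bond to N8, which carries the formal positive charge, and N8 is bonded to S3, which carries the formal negative charge. The alkene is methoxyethene in the methoxy member and propene in the methyl member. Its double bond joins C4 to C6, a methylene end. In both reactions two bonds form and none breaks: C9-C4 joins the nitrile sulfide's carbon to the substituted alkene carbon, and S3-C6 joins sulfur to the methylene end. C4-C6 drops to a single bond, while C9-N8, drawn triple in the reactant, is drawn double in the product. The changed group thus stands directly on a reacting atom, one that acquires a new bond. The acetyl group stands further off, on the benzene ring attached to C9. Each product is a dihydroisothiazole, with a five-membered ring. Around that ring run C4, C9, N8, S3 and C6, with the substituted benzene ring on C9 and the methoxy or methyl group on C4.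

Every barrier below is an electronic energy in the gas phase; both levels are asked on one set of geometries, optimised at B3LYP-D3(BJ)/def2-SVP; the zero of both barriers is the separated molecules; gaps of 1.0 kcal/mol or less are left uncalled.

For the methoxy member the barrier at B3LYP-D3(BJ)/def2-SVP is 7.1 kcal/mol, for the methyl member it is 5.9 kcal/mol: the methyl member has the lower one, by 1.2 kcal/mol.

At ωB97M-V/def2-TZVP one finds a barrier of 12.3 kcal/mol for the methoxy member and of 10.2 kcal/mol for the methyl member, a gap of 2.1 kcal/mol with the methyl member as the lower.

From B3LYP-D3(BJ)/def2-SVP to ωB97M-V/def2-TZVP the methoxy member's barrier moves by +5.2 kcal/mol and the methyl member's by +4.3 kcal/mol; with its sign, as the methyl member's barrier less the methoxy member's, the gap reads -1.2 kcal/mol and then -2.1 kcal/mol: a move of 0.9 kcal/mol.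

With 522 pairs of 364 reactions of this class counted, a gap moves by 0.4 kcal/mol in the median where a barrier moves by 5.1 kcal/mol (sizes alone), and by 0.8 kcal/mol or less in eight pairs of ten; the order that is called at B3LYP-D3(BJ)/def2-SVP, in 284 pairs, stands at ωB97M-V/def2-TZVP in 243, is turned round in none and is too close to call in 41; the count holds this pair too.

Where a further pair of the class comes in, the gap at ωB97M-V/def2-TZVP is usually found within 0.8 kcal/mol of the gap at B3LYP-D3(BJ)/def2-SVP; against a gap's 0.4 kcal/mol, a barrier's own median move is 5.1 kcal/mol: twice as much or more; the 0.8 kcal/mol comes from the spread of the gaps' moves and holds nothing of the error of either level.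

This pair's own move of the gap, 0.9 kcal/mol, lies beyond the 0.8 kcal/mol of eight in ten; the pair's order holds: the methyl member has the lower barrier at B3LYP-D3(BJ)/def2-SVP and at ωB97M-V/def2-TZVP.

How often such an estimate holds was counted on some computed cases of the class; for further cases it may hold less often.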